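The bonds to be made and broken can be read from the drawn reaction, `c1ccc([CH:5]=[N+:3]=[N-:6])cc1.COC(=O)[C:7]#[C:8]C(F)(F)F>>COC(=O)[C:7]1=[C:8](C(F)(F)F)[N:6]=[N:3][C@@H:5]1c1ccccc1`. The step drawn here, read from left to right, is a 1,3-dipolar cycloaddition of a diazo compound to an alkyne.

Two bonds form: C5-C7, between the diazo carbon and the alkyne carbon that bears the ester group, and N6-C8, between the end nitrogen and the alkyne carbon that bears the trifluoromethyl group. Neither of the other drawn changes removes a bond altogether. The double bond C5-N3 drops to a single bond, and the triple bond C7-C8 drops to a double bond.

The diazo compound `c1ccc([CH:5]=[N+:3]=[N-:6])cc1` is a chain of three atoms, C5, N3 and N6, joined by double bonds as drawn. C5 carries one hydrogen and a phenyl ring. N3 has the formal positive charge, and N6, at the end of the chain, has the formal negative charge. The alkyne `COC(=O)[C:7]#[C:8]C(F)(F)F` has a different group at each end: C7 holds the methyl ester, joined through its carbonyl carbon, and C8 holds the trifluoromethyl group. Neither alkyne carbon carries a hydrogen. C5 and N6, the two ends of the chain, are the atoms that take up new bonds, and N3 gains no new partner.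

The product `COC(=O)[C:7]1=[C:8](C(F)(F)F)[N:6]=[N:3][C@@H:5]1c1ccccc1` holds a new five-membered ring of C5, N3, N6, C8 and C7, with the two nitrogens side by side and both free of formal charge. C5 now bears a hydrogen, the phenyl ring, N3 and C7, and it is drawn as a stereocentre with one configuration.

Electronic energies in the gas phase, barriers from the complex of the two partners; both levels on geometries from B3LYP-D3(BJ)/def2-SVP. The two molecules first bind to a complex that lies 9.9 kcal/mol below them at B3LYP-D3(BJ)/def2-SVP; from the separated molecules the saddle point stands at 1.9 kcal/mol: the barriers here count from the complex, where the climb starts. The depth of the complex is no sharp number here: in a double-zeta basis close partners borrow each other's basis functions, and that lowers both the complex and the transition state by a few kcal/mol against the separated molecules. This step's barrier reads 11.8 kcal/mol at B3LYP-D3(BJ)/def2-SVP and 12.8 kcal/mol at ωB97M-V/def2-TZVP, a move by +1.0 kcal/mol. The class's own record, 248 steps computed alike: a median move of +1.9 kcal/mol, eight of ten from +0.7 kcal/mol to +3.3 kcal/mol: this step lies inside that span. The barrier at B3LYP-D3(BJ)/def2-SVP with the class's median added came within 1.4 kcal/mol of the barrier at ωB97M-V/def2-TZVP in eight of ten or more of these steps: allow for as much on a next step of the class. For this step the sum is 13.7 kcal/mol and the barrier at ωB97M-V/def2-TZVP 12.8 kcal/mol: 0.9 kcal/mol apart, within the allowance; without the median added the miss is 1.0 kcal/mol; this step is one of the 248 steps counted.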